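The forecaster thought of a ring on seeing this drawing: `Cl[C:8]([CH:5]=[CH2:4])=[CH2:9].N#C[C:1](C#N)=[CH2:2]>>N#C[C:1]1(C#N)[CH2:9][C:8](Cl)=[CH:5][CH2:4][CH2:2]1`.

As drawn, from left to right, this step is a Diels-Alder reaction.

Partner A is `[CH2:4]=[CH:5][C:8](=[CH2:9])Cl`, which bears C4, C5, C8 and C9, and partner B is `[CH2:2]=[C:1](C#N)C#N`, which bears C1 and C2.

Partner A is a chain of four carbons with two double bonds, C4-C5 and C8-C9, joined through the single bond C5-C8, and its chlorine stands on C8. Partner B has one double bond, C1-C2, with both cyano groups on C1 and only hydrogens on C2. On the right of the arrow stands a ring of six carbons: C1, C2, C4, C5, C8 and C9. Two bonds form, C4-C2 and C9-C1. C5-C8 rises to a double bond, while C4-C5, C8-C9 and C2-C1 each drop to a single bond. The chlorine stays on C8 and the cyano groups stay on C1.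

The forecaster reasoned that the two cyano groups on C1 should drain electron density from the double bond, and that C2 should be the electron-poor end. It reasoned that the bond to the bare C2 should be the advanced one, while the bond to C1 should trail it and stay long. The forecaster thought that C1 would be the place where developing negative charge could spread. The forecaster judged that the chlorine should activate partner A only modestly. It reasoned that two cyano groups on one carbon should activate partner B strongly. It assumed that uniting two molecules into one ordered ring should carry the usual entropic cost in the free energy. The forecaster reasoned that these effects should fix the height of the barrier. The forecaster concluded that the transition state should lie early because the reaction should be strongly exergonic and the forming bonds should still be long.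

The structures alone carry the reasoning no further, and the calculation takes over at the saddle point. That structure shows a single imaginary frequency of 472i cm-1, and the path runs in one stage.

Two lengths come next, one for each forming bond. The optimised structure has C4-C2 measuring 2.02 Å at the transition state; the forecast of 2.15 Å for C4-C2 proved 0.13 Å too long, which counts as a hit. The second forming bond appears as C9-C1 measuring 2.61 Å. The forecast of 2.55 Å for C9-C1 proved 0.06 Å too short, which counts as a hit. For scale, the ring closes with C4-C2 measuring 1.54 Å at the product end of the path and C9-C1 measuring 1.57 Å.

How far each bond has travelled is a question of bond order, and that needs a convention. Charges are IAO charges and bond orders are Wiberg bond orders in the IAO basis, at B3LYP-D3(BJ)/def2-SVP. The forming bonds carry a bond order of 0.49 for C4-C2 at the transition state and a bond order of 0.20 for C9-C1. C4-C2 has covered 49% of the way to its product bond order, and C9-C1 has covered 21% of the way to its product bond order. On average the two forming bonds stand at 35% of their change in bond order, and the calculation adds a synchronicity of 0.60 at the transition state. On the position along the path, the blind forecast that the transition state would be early holds: the transition state is early. At the transition state, C4-C2 is further along than C9-C1. The motion across the saddle point tells the same bonds apart: C4-C2 makes up 81% of the stretching of the two forming bonds in the imaginary mode, and C9-C1 makes up 19% of the stretching of the two forming bonds in the imaginary mode.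

The bonds of the old framework are the next thing to read. Within partner A the chain shows a bond order of 1.31 for C5-C8 at the transition state, a bond order of 1.44 for C4-C5 and a bond order of 1.57 for C8-C9. Partner B shows a bond order of 1.36 for C2-C1.

Charge flow between the two molecules is the next question. Partner A has given up 0.20 e of charge at the transition state, and partner B has taken up 0.20 e of charge at the transition state.

The discussion now turns to energies. The setting, unless another is named: free energy (low modes after Grimme, 1 M), ωB97M-V/def2-TZVP//B3LYP-D3(BJ)/def2-SVP, the gas phase, with a barrier measured from the separated molecules. The orbitals of the separated partners come next, with the HOMO of partner A at -6.7 eV at B3LYP-D3(BJ)/def2-SVP and the LUMO of partner B at -3.0 eV at B3LYP-D3(BJ)/def2-SVP. The gap from the HOMO of partner A to the LUMO of partner B at B3LYP-D3(BJ)/def2-SVP, 3.7 eV, is smaller than the gap from the HOMO of partner B to the LUMO of partner A at B3LYP-D3(BJ)/def2-SVP, 7.4 eV.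

Then comes the energy needed to bend each partner into its shape at the saddle point, and the attraction between them. The electronic distortion energy of partner B at B3LYP-D3(BJ)/def2-SVP in the gas phase, 10.6 kcal/mol, is smaller than that of partner A, 17.8 kcal/mol. Opposite these costs stands an electronic interaction energy of -19.0 kcal/mol between the two distorted partners at the transition state at B3LYP-D3(BJ)/def2-SVP in the gas phase.

The energies of the whole step close the account. The step as drawn carries a -30.7 kcal/mol reaction energy between the separate, relaxed molecules of the two sides, in free energy (low modes after Grimme, 1 M) at ωB97M-V/def2-TZVP//B3LYP-D3(BJ)/def2-SVP in the gas phase. Electronic energy alone gives a barrier that comes to 9.3 kcal/mol above the separated molecules, in electronic energy at B3LYP-D3(BJ)/def2-SVP in the gas phase. The climb that decides the comparison is a barrier that comes to 28.8 kcal/mol above the separated molecules, in free energy (low modes after Grimme, 1 M) at ωB97M-V/def2-TZVP//B3LYP-D3(BJ)/def2-SVP in the gas phase. The blind forecast of 23.0 kcal/mol for the barrier in free energy (low modes after Grimme, 1 M) above the separated molecules at ωB97M-V/def2-TZVP//B3LYP-D3(BJ)/def2-SVP in the gas phase proved 5.8 kcal/mol too low.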